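Trust the drawing first, and only the drawing: `F/[C:1]([CH3:9])=[CH:7]/[CH:5]=[O:6]>>F[C:1](=[CH2:9])/[CH:7]=[CH:5]\[OH:6]`. C1 carries the fluorine, the methyl carbon C9 and the chain carbon C7; C7 is bonded to C5, the aldehyde carbon, and O6 sits on C5. H9 starts on C9 and ends on O6, so H9-O6 forms and H9-C9 breaks. Along the chain, C9-C1 and C7-C5 each rise to a double bond, while C1-C7 and C5-O6 each drop to a single bond.

The step drawn here, read from left to right, is a [1,5] sigmatropic shift of hydrogen from a methyl group, cis to the carbonyl group, to the oxygen of an enone or enal, giving a dienol.

What should a reader make of this before any number? The forecaster reasoned that a saturated carbon should be a poor source of hydrogen. It reasoned that the chain would have to curl and give up some conjugation, and it expected a barrier in the range of thermal shifts of hydrogen from carbon to oxygen. The forecaster expected one transition state with no intermediate on the way. The forecaster judged that the dienol should lie above the reactant, and it concluded that the transition state should be late. It reasoned that in such a transfer the breaking bond should be further along than the forming one, so H9-C9 should change before H9-O6.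

Each of these claims needs checking against the calculation. Unless something else is named, an energy here is an electronic energy at B3LYP-D3(BJ)/def2-SVP in the gas phase and a barrier is counted from the minimum at the reactant end of the path. Charges are IAO charges and bond orders are Wiberg bond orders in the IAO basis.

Take H9: how far does it stand from O6 and from C9? 5% into the stretch of the path in which the bonds change, the electronic energy at B3LYP-D3(BJ)/def2-SVP in the gas phase stands at 10.7 kcal/mol above the minimum at the reactant end of the path; H9-O6 is 1.81 Å long (bond order 0.06), H9-C9 is 1.10 Å long (0.86).

And where, exactly, does the transition state lie? The transition state lies at 43% of the stretch of the path in which the bonds change. On the bonds' share of the change, the blind forecast that the transition state would be late does not hold: the two forming and breaking bonds have made 54% of their change in bond order at the transition state, on average: by that measure (under 40% early, over 60% late) it is central; where it lies on the way, in per cent of the stretch, is another measure.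

Do H9-C9 and H9-O6 change together, or one after the other? H9-C9 and H9-O6 are about equally far along at the transition state. H9-C9 reaches half of its change at 40% of the stretch of the path in which the bonds change, and H9-O6 reaches half of its change at 42% of that stretch. The blind forecast that H9-C9 would change before H9-O6 along the path stays open: the calculation does not settle it.

How high, then, is the pass that H9 has to cross? The calculation gives a barrier of 29.2 kcal/mol above the minimum at the reactant end of the path, in electronic energy at ωB97M-V/def2-TZVP//B3LYP-D3(BJ)/def2-SVP in the gas phase. The path itself has a barrier of 27.6 kcal/mol above the minimum at the reactant end of the path, in electronic energy at B3LYP-D3(BJ)/def2-SVP in the gas phase. The blind forecast of 41.0 kcal/mol for the barrier in electronic energy above the minimum at the reactant end of the path at B3LYP-D3(BJ)/def2-SVP in the gas phase turned out 13.4 kcal/mol too high.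

Does anything interrupt the way between the two minima? The blind forecast that the path would run in one stage holds: the path has a single stage.

How much of H9-C9 is left on the far side of the transition state? 96% into the stretch of the path in which the bonds change, the electronic energy at B3LYP-D3(BJ)/def2-SVP in the gas phase stands at 15.6 kcal/mol above the minimum at the reactant end of the path; H9-O6 is 0.98 Å long (bond order 0.77), H9-C9 is 1.92 Å long (0.07). From the point at 96% of that stretch the energy has 2.9 kcal/mol yet to fall to the minimum at the product end of the path. The calculation finds a reaction energy that comes to 12.7 kcal/mol between the minima at the two ends of the path, in electronic energy at B3LYP-D3(BJ)/def2-SVP in the gas phase.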